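The ring in which the bonds change has five atoms, and the 3-nitrophenyl member draws it out: `C[CH:1]=[N+:4]=[N-:7].O=[N+]([O-])c1cccc(C[C:8]#[CH:2])c1>>C[C@@H:1]1[N:4]=[N:7][CH:2]=[C:8]1Cc1cccc([N+](=O)[O-])c1`. C1, N4 and N7 belong to `C[CH:1]=[N+:4]=[N-:7]`, the partner in all nine members, while C8 and C2 are the two alkyne carbons of `[CH:2]#[C:8]Cc1cccc([N+](=O)[O-])c1`. Two bonds form, C1-C8 and N7-C2, and they close that ring. C1-N4, double as drawn in the reactant, drops to a single bond. C8-C2 is triple as drawn in the reactant and double in the product.

The reacting atoms carry the same labels throughout, and the variation sits outside the ring. C8 bears a methylene carbon in every member, and the group on that carbon is what changes. Two groups of members can be read off the drawings. In the trimethylsiloxy and tert-butoxy members, `C#CCO[Si](C)(C)C` and `C#CCOC(C)(C)C`, an oxygen atom stands on the methylene carbon. In the other seven a benzene ring stands there. Those seven divide by the place of the ring substituent: meta in the 3-nitrophenyl and 3-methoxyphenyl members, ortho in the 2-methoxyphenyl member, para in the 4-(trifluoromethyl)phenyl, 4-acetylphenyl, 4-nitrophenyl and 4-methoxyphenyl members.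

Two questions are open. How high is the barrier in each group, and does the place of a substituent on the benzene ring matter? Throughout, unless something else is named, an energy here is an electronic energy at ωB97M-V/def2-TZVP on geometries from B3LYP-D3(BJ)/def2-SVP in the gas phase and a barrier is counted from the complex of the two partners.

Within the meta pair, the barrier in electronic energy above the complex of the two partners at ωB97M-V/def2-TZVP//B3LYP-D3(BJ)/def2-SVP in the gas phase for the 3-nitrophenyl member, 19.0 kcal/mol, and that for the 3-methoxyphenyl member, 19.7 kcal/mol, are about the same. Across the two groups, the barrier in electronic energy above the complex of the two partners at ωB97M-V/def2-TZVP//B3LYP-D3(BJ)/def2-SVP in the gas phase for the 4-(trifluoromethyl)phenyl member, 19.2 kcal/mol, is higher than that for the trimethylsiloxy member, 17.9 kcal/mol. A second pairing across them runs the same way: the barrier in electronic energy above the complex of the two partners at ωB97M-V/def2-TZVP//B3LYP-D3(BJ)/def2-SVP in the gas phase for the 4-acetylphenyl member, 19.3 kcal/mol, is higher than that for the tert-butoxy member, 18.0 kcal/mol. Two of the para members stand side by side as well: the barrier in electronic energy above the complex of the two partners at ωB97M-V/def2-TZVP//B3LYP-D3(BJ)/def2-SVP in the gas phase for the 4-nitrophenyl member, 18.4 kcal/mol, and that for the 4-methoxyphenyl member, 18.9 kcal/mol, are about the same. The ortho substituent comes with a barrier for the 2-methoxyphenyl member of 19.2 kcal/mol in electronic energy above the complex of the two partners at ωB97M-V/def2-TZVP//B3LYP-D3(BJ)/def2-SVP in the gas phase. Over all nine the calculation spans a range of 1.8 kcal/mol between the lowest and the highest value of the barrier in electronic energy above the complex of the two partners at ωB97M-V/def2-TZVP//B3LYP-D3(BJ)/def2-SVP in the gas phase in the series.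

What of the whole path from the reactants to the five-membered ring? The computed path of one meta member ends with a reaction energy of -53.6 kcal/mol in electronic energy between the minima at the two ends of the path at ωB97M-V/def2-TZVP//B3LYP-D3(BJ)/def2-SVP in the gas phase for the 3-methoxyphenyl member. Beside it stands a reaction energy of -55.7 kcal/mol in electronic energy between the minima at the two ends of the path at ωB97M-V/def2-TZVP//B3LYP-D3(BJ)/def2-SVP in the gas phase for the tert-butoxy member.

And the geometry of the saddle point: how far apart do the ends of one forming bond stand? The optimised structures of the two oxygen members have N7-C2 measuring 2.35 Å at the transition state of the trimethylsiloxy member and N7-C2 measuring 2.32 Å at the transition state of the tert-butoxy member. Among the benzene-ring members the calculation has N7-C2 measuring 2.31 Å at the transition state of the 3-nitrophenyl member and N7-C2 measuring 2.32 Å at the transition state of the 2-methoxyphenyl member.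

How far have the new bonds come at that point? Here the charges are IAO charges and the bond orders are of Wiberg's kind, in the IAO basis, at B3LYP-D3(BJ)/def2-SVP. In one member of each group, the two forming bonds have made 26% of their change in bond order on average at the transition state of the trimethylsiloxy member, and the two forming bonds have made 27% of their change in bond order on average at the transition state of the 3-nitrophenyl member. How evenly do the two bonds change? The calculation assigns a synchronicity of 0.87 at the transition state of the trimethylsiloxy member and a synchronicity of 0.90 at the transition state of the 4-acetylphenyl member. For the position of the saddle point along the path, the transition state is early in all nine members.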